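A: Here is the step as drawn: `c1c(C(c2ccc3c(c(cn3C)C=O)c2)=O)c[c:7](nc1SC)[Cl:6].c1(cc[c:2]([O-:4])cc1)F>>Cn1cc(C=O)c2c1ccc(c2)C(c1c[c:7]([O:4][c:2]2ccc(cc2)F)nc(SC)c1)=O.[Cl-:6]`. The forecaster's first thought was that the ring nitrogen beside C7 would be the main activator.

B: What class of step are we looking at?

A: In kind, the step is an attack of an anionic nucleophile on a halogen-bearing aromatic carbon.

B: And what can be read off the drawing?

A: The substrate carries chlorine on C7, and O4 of the 4-fluorophenoxide bears the negative charge. C7-O4 forms and C7-Cl6 breaks.

B: Did the forecaster count on the aroyl group too?

A: It reasoned that the aroyl group would withdraw inductively from its meta position. That group should be unable to accept the charge directly. The methylthio group was thought to have little net effect.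

B: And the nucleophile?

A: The forecaster judged the 4-fluorophenoxide a delocalised nucleophile of only moderate reactivity. The fluorine should change it only slightly.

B: How did it get to a barrier?

A: The forecaster reasoned that the partners would be strongly bound through charge-dipole forces. That binding should be partly given up at the transition state, so it expected a barrier that would not vanish.

B: And the shape of the transition state?

A: The forecaster mistakenly assumed that phenoxide and chloride would be of roughly similar stability (chloride is in fact the more stable anion and much the weaker base), so it expected a fairly central structure. C7-O4 should be largely formed and should stay above its final length. The forecaster expected C7-Cl6 to be stretched beyond its normal length.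

B: What stands behind the numbers?

A: The energies and structures are those of the neural network potential OrbMol v2. The measure is gas-phase electronic energy, from the partners' complex.

B: How high does the barrier lie?

A: The calculation returns a 20.0 kcal/mol barrier. The blind guess of 14.0 kcal/mol for the barrier proved 6.0 kcal/mol too low. The start is one located arrangement of the partners, in one conformer, which need not be the lowest.

B: What about the products?

A: The step comes with a reaction energy of -23.4 kcal/mol from one end of the path to the other, the products lying together as one complex.

B: Now the bonds. How far have they changed?

A: Wiberg bond orders and charges were computed with GFN2-xTB. The transition state shows a bond order of 0.47 for C7-O4 in the transition state, a bond order of 0.88 for C7-Cl6 and a bond order of 1.20 for C2-O4.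

B: And the charge on the two partners?

A: The substrate has taken up electron density at the transition state, and the 4-fluorophenoxide has given up electron density at the saddle point.

B: Give me the lengths, starting with the new bond.

A: The computation gives a C7-O4 separation of 1.37 Å in the path's last minimum. Beside it comes C7-O4 at 1.79 Å in the transition structure. The guess of 1.85 Å for C7-O4 lay 0.06 Å too long.

B: And the bond to chlorine?

A: For the reactant we have C7-Cl6 of length 1.75 Å at the path's reactant end, and next comes C7-Cl6 at 1.80 Å at the transition state. The forecast of 2.08 Å for C7-Cl6 turned out 0.28 Å too long. The potential approximates ωB97M-V in def2-TZVPD. To match DFT on like steps, the energy of the saddle point was lowered by three tenths of a kcal/mol.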